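Look at the drawing with me before any number comes in. The reactant `C1N[C@H:2]1[C@H:5]1C[NH:3]1` is made of two three-membered rings, each holding one nitrogen and two carbons. C2 is a ring carbon of one ring and carries a hydrogen. C5 is a ring carbon of the other ring, and N3, which carries a hydrogen too, is its direct neighbour in that ring. The link between the two rings is C2-C5.

What has to happen? In the product `C1N[C@H:2]1[NH+:3]1C[CH-:5]1` the C2-C5 bond breaks and a new bond C2-N3 forms. C2 moves from the carbon to the nitrogen next door, and the three reacting atoms make up a ring of three at the transition state. As drawn, N3 ends with a positive formal charge, and C5 ends with a negative one.

What would you expect from that alone? A forecaster who saw only the structures reasoned that a saturated carbon with a negative charge should be a poor leaving group. It reasoned that the separated charges would have nothing around them to screen them. It therefore expected a high barrier and a product well above the reactant. The forecaster argued that the transition state should then look like the product and so should lie late. The forecaster held that N3 would have to engage C2 before the carbon left, so that C2-N3 would change before C2-C5. It pictured a single bridged geometry and expected no resting place on the way, so the path should run in one stage.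

Now walk the path. A word on conventions as we start: energies are given in electronic energy at B3LYP-D3(BJ)/def2-SVP in the gas phase, unless something else is named, and a barrier is counted from the minimum at the reactant end of the path. Also, by bond order is meant the Wiberg bond order in the IAO basis, by charge the IAO charge.

Where do the three atoms stand on the way up? The calculation finds that 24% into the stretch of the path in which the bonds change, the electronic energy at B3LYP-D3(BJ)/def2-SVP in the gas phase stands at 91.7 kcal/mol above the minimum at the reactant end of the path; C2-N3 is 1.91 Å long (bond order 0.23), C2-C5 is 1.72 Å long (0.81). Keep your eye on the same two bonds and on the energy as we go on.

How high is the top? The calculation gives a barrier of 106.1 kcal/mol in electronic energy above the minimum at the reactant end of the path at B3LYP-D3(BJ)/def2-SVP in the gas phase. On the same geometries it gives a barrier of 105.4 kcal/mol in electronic energy above the minimum at the reactant end of the path at ωB97M-V/def2-TZVP//B3LYP-D3(BJ)/def2-SVP in the gas phase. On the height, the blind forecast of 55.0 kcal/mol for the barrier in electronic energy above the minimum at the reactant end of the path at B3LYP-D3(BJ)/def2-SVP in the gas phase came out 51.1 kcal/mol too low.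

Where on the path does that top sit? According to the calculation, the transition state comes at 53% of the stretch of the path in which the bonds change. On its position, the blind forecast that the transition state would be late does not hold: judged by how far the bond changes have come, the transition state is central.

Now step beyond the top and look at C2 between its two partners again. There, 75% into the stretch of the path in which the bonds change, the electronic energy at B3LYP-D3(BJ)/def2-SVP in the gas phase stands at 99.6 kcal/mol above the minimum at the reactant end of the path; C2-N3 is 1.59 Å long (bond order 0.82), C2-C5 is 2.04 Å long (0.23).

What about the sequence of the two bond changes? In the calculation C2-N3 reaches half of its change at 47% of the stretch of the path in which the bonds change, and C2-C5 reaches half of its change at 51% of that stretch. On the sequence, the blind forecast that C2-N3 would change before C2-C5 along the path stays open: the calculation does not settle it.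

And does the path pause anywhere? On its shape, the forecast that the path would run in one stage holds: the path runs in one stage.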